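Which bonds have to be made and broken, label by label, in `CC(C)[n:3]1[n:1][c:6](-c2ccccc2)[o:8][c:9]1=O>>CC(C)[N-:3][N+:1]#[C:6]c1ccccc1.O=[C:9]=[O:8]`? As drawn, from left to right, this step is a loss of carbon dioxide from a 1,3,4-oxadiazol-2(3H)-one to a nitrile imine. Two bonds have to break, C6-O8 and N3-C9, and you need no new bond between atoms that start out unbonded.

What does the reactant look like? Take `CC(C)[n:3]1[n:1][c:6](-c2ccccc2)[o:8][c:9]1=O` and walk round its five-membered ring by the labels: N3, N1, C6, O8, C9, then back to N3. What sits at each of these atoms? N3 carries the isopropyl group and is joined to N1 and to C9. N1 carries no substituent, and in the ring as drawn it has its double bond to C6. C6 carries the phenyl group and is joined to the ring oxygen, O8. C9 is the carbonyl carbon: it holds an exocyclic oxygen, which has no label, and it is bonded to O8 and to N3 within the ring.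

Where do the two breaks leave you? Cut C6-O8 and N3-C9 and the ring opens into two pieces of unequal size. One holds C9, O8 and the exocyclic oxygen, and it is `O=[C:9]=[O:8]`. In it, C9-O8 rises to a double bond, and C9 now bears two oxygens and nothing else. The other is the open chain `CC(C)[N-:3][N+:1]#[C:6]c1ccccc1`. Here C6-N1 is drawn as a triple bond, N1 bears a positive formal charge and N3 a negative one, while the isopropyl group stays on N3 and the phenyl group on C6.

Gas phase, electronic energies, barriers from the reactant at its lowest located minimum; the geometries come from B3LYP-D3(BJ)/def2-SVP. 54.4 kcal/mol at B3LYP/def2-SVP, 54.3 kcal/mol at B3LYP-D3(BJ)/def2-SVP: this step's barrier moves by -0.1 kcal/mol between the two. Of its class 35 steps are computed alike: for them that move has a median of +0.1 kcal/mol, and eight of ten lie between -0.1 kcal/mol and +0.2 kcal/mol: this step lies at the lower edge of that span. The class's median move, +0.1 kcal/mol, is small: what counts on a next step of this class computed alike is the allowance: the barrier at B3LYP/def2-SVP with the median added came within 0.2 kcal/mol of the barrier at B3LYP-D3(BJ)/def2-SVP in eight of ten or more of these steps. On this step itself 54.4 kcal/mol with the median added gives 54.5 kcal/mol, 0.2 kcal/mol from the 54.3 kcal/mol at B3LYP-D3(BJ)/def2-SVP: within that allowance.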